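Which bonds have to be made and broken to get from the left side to the right side of `CC(C)C[N+:1](=[CH2:8])[CH-:3]/[CH:5]=[CH:2]/C>>CC(C)C[N:1]1[CH2:8][C@H:2](C)[CH:5]=[CH:3]1`?

The step drawn here, read from left to right, is a 1,5-electrocyclisation of a C-vinyl azomethine ylide.

One sigma bond has to be made, C8-C2, and no sigma bond is broken; the remaining changes are changes of bond order. Start with the reactant. N1 carries a positive formal charge and an isobutyl group, and it is joined by a double bond to C8, a methylene end with two hydrogens. Its other neighbour, C3, carries one hydrogen and a negative formal charge. C3 is singly bonded to C5, and C5 is doubly bonded to C2, which bears a methyl group and one hydrogen; C3 and that methyl group lie trans across this double bond. In the product, N1-C8 drops to a single bond, C5-C2 drops to a single bond, and C3-C5 rises to a double bond. Both formal charges are gone. The new bond closes a five-membered ring of N1, C8, C2, C5 and C3. C2 is now a stereocentre, bearing the methyl group, one hydrogen, C8 and C5, with the configuration as drawn.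

The geometries are those optimised in the gas phase, and a solvent model enters by single-point energies on them; all barriers rest on electronic energies from B3LYP-D3(BJ)/def2-SVP; each barrier stands above the reactant at its lowest located minimum. From a conductor-like polarizable continuum model of acetonitrile to the SMD (solvation model based on density) continuum model of acetonitrile this step's barrier goes from 11.7 kcal/mol to 11.3 kcal/mol; the shift with the change of model is -0.4 kcal/mol. Looking at all 169 counted steps of this class, this change of model moves the barrier by -0.5 kcal/mol in the median; -0.6 kcal/mol to -0.3 kcal/mol covers eight of ten steps; this step is one of the counted; it lies within that span. Should a further step of the class come up, the barrier in the SMD model of acetonitrile is estimated as the one in the conductor-like model of acetonitrile less 0.5 kcal/mol; that estimate has a margin of 0.2 kcal/mol, the span's greatest distance from the median; such a margin leaves each model's own error aside. This step's barrier by the rule is 11.7 kcal/mol less 0.5 kcal/mol, which is 11.2 kcal/mol, beside 11.3 kcal/mol computed in the SMD model of acetonitrile, so that 0.1 kcal/mol lies between the two, inside the margin; the barrier in the conductor-like model of acetonitrile, left as it is, lies 0.4 kcal/mol from the value computed in the SMD model of acetonitrile.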